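`CS(=O)(=O)[N:7]=[N+:4]=[N-:5].FC[C:8]#[CH:9]`

Two bonds have to be made, N7-C8 and N5-C9, and the drawing shows none that breaks: `CS(=O)(=O)[N:7]=[N+:4]=[N-:5].FC[C:8]#[CH:9]>>CS(=O)(=O)[n:7]1[n:4][n:5][cH:9][c:8]1CF`. As drawn, from left to right, this step is a 1,3-dipolar cycloaddition of an azide to an alkyne.

Take nothing here on trust, and begin with the atoms. N7 is the azide nitrogen that carries the methylsulfonyl group, N5 is the terminal nitrogen, and N4 stands between the two. C8 is the alkyne carbon that bears the fluoromethyl group, and C9 is the alkyne carbon that bears hydrogen. The drawing pairs N7 with C8 and N5 with C9, so the substituted nitrogen ends up on the substituted carbon. The product as drawn holds a ring of five atoms, three nitrogens and two carbons, with the methylsulfonyl group on one ring nitrogen and the fluoromethyl group on the neighbouring ring carbon. C8-C9 is a triple bond in the alkyne as drawn, and N4-N5 is a double bond in the azide as drawn.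

Every number below stands on agreed terms: the setting, unless another is named: electronic energy, B3LYP-D3(BJ)/def2-SVP, the gas phase, with a barrier measured from the complex of the two partners. For the bonds, by bond order is meant the Wiberg bond order in the IAO basis, by charge the IAO charge.

Now the path itself, from the reactant end, one question at a time. Where does the transition state lie? The transition state is reached at 31% of the stretch of the path in which the bonds change. How high is the climb to it, counted twice over, at two levels of theory? The calculation finds a 19.6 kcal/mol barrier in electronic energy above the complex of the two partners at B3LYP-D3(BJ)/def2-SVP in the gas phase, and beside it stands a 23.4 kcal/mol barrier in electronic energy above the complex of the two partners at ωB97M-V/def2-TZVP//B3LYP-D3(BJ)/def2-SVP in the gas phase. How much of their change in bond order have N7-C8 and N5-C9 made at that same point? The two forming bonds have made 23% of their change in bond order at the transition state, on average: by that measure (under 40% early, over 60% late) it is early; where it lies on the way, in per cent of the stretch, is another measure. The path runs in one stage.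

Watch N7 and C8, and N5 and C9, as the path goes on. How close do N5 and C9 stand, and N7 and C8, further along? Once 50% of the stretch of the path in which the bonds change lies behind, the electronic energy at B3LYP-D3(BJ)/def2-SVP in the gas phase has come to 13.8 kcal/mol above the complex of the two partners; N7-C8 measures 2.01 Å (bond order 0.48), N5-C9 measures 1.90 Å (0.62). What do N7-C8 and N5-C9 measure near the close of the stretch, and what bond orders do they carry there? Once 99% of that stretch lies behind, the energy has come to -47.6 kcal/mol; N7-C8 measures 1.47 Å (bond order 1.12), N5-C9 measures 1.40 Å (1.27).

At 99% of that stretch the path is not yet at its end: the energy there lies 12.9 kcal/mol above the minimum at the product end of the path. The calculation gives a -60.5 kcal/mol reaction energy in electronic energy between the minima at the two ends of the path at B3LYP-D3(BJ)/def2-SVP in the gas phase.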